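Student: If a paper quotes a barrier for this cycloaddition, how far does the number depend on the level that stands behind it?

Tutor: Look at the structures as drawn before any number. The diene `C[C:2]1=[CH:7]C[CH:8]=[CH:1]1` is a five-membered ring. C2 carries a methyl group, while C1, C7 and C8 each carry a hydrogen, and a methylene group joins C7 to C8. In the alkene `COC(=O)[CH:3]=[CH2:6]`, C3 bears the methyl ester group and C6 is an unsubstituted methylene end. The product `COC(=O)[C@@H:3]1[C@H:8]2C[C@H:7]([C:2](C)=[CH:1]2)[CH2:6]1` tells which bonds must change. C7-C6 forms and C8-C3 forms, which ties the two ends of the diene to the two alkene carbons. C7-C2 drops to a single bond, C1-C8 drops to a single bond, and C6-C3 drops to a single bond. C2-C1 rises to a double bond. At the saddle point the reacting atoms form a ring of six atoms, the approach is endo, and the ester-bearing alkene is s-cis.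

Now the convention for the energies: barriers are counted from the separated molecules; unless something else is named they are given in electronic energy, in the gas phase, at B3LYP-D3(BJ)/def2-SVP. The saddle point and the minima on both sides were optimised at that level, and every other level is a single point on those geometries. How high is the barrier at the geometry's own level? The optimised structures yield a barrier in electronic energy above the separated molecules at B3LYP-D3(BJ)/def2-SVP in the gas phase that comes to 5.4 kcal/mol. Beside it stands a reaction energy in electronic energy between the separate, relaxed molecules of the two sides at B3LYP-D3(BJ)/def2-SVP in the gas phase that comes to -29.5 kcal/mol.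

What does another functional give with the basis set kept? On the same geometries the outcome is a barrier in electronic energy above the separated molecules at PBE0-D3(BJ)/def2-SVP//B3LYP-D3(BJ)/def2-SVP in the gas phase that comes to 2.8 kcal/mol. Against the starting value, going from B3LYP-D3(BJ)/def2-SVP to PBE0-D3(BJ)/def2-SVP//B3LYP-D3(BJ)/def2-SVP, in electronic energy in the gas phase, lowers the barrier, counted from the separated molecules, by 2.5 kcal/mol.

Which number comes with the triple-zeta basis set? Here the calculation finds a barrier in electronic energy above the separated molecules at PBE0-D3(BJ)/def2-TZVP//B3LYP-D3(BJ)/def2-SVP in the gas phase that comes to 6.1 kcal/mol. In this case going from B3LYP-D3(BJ)/def2-SVP to PBE0-D3(BJ)/def2-TZVP//B3LYP-D3(BJ)/def2-SVP, in electronic energy in the gas phase, moves the barrier, counted from the separated molecules, by 0.8 kcal/mol, which counts as about the same.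

And the remaining level? For it the result is a barrier in electronic energy above the separated molecules at ωB97X-D/6-311+G(d,p)//B3LYP-D3(BJ)/def2-SVP in the gas phase that comes to 11.3 kcal/mol. Set against the geometry's own level, going from B3LYP-D3(BJ)/def2-SVP to ωB97X-D/6-311+G(d,p)//B3LYP-D3(BJ)/def2-SVP, in electronic energy in the gas phase, raises the barrier, counted from the separated molecules, by 6.0 kcal/mol.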